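A: The step as drawn is `C1C(Cc2ccccc2)CC[N:4](C1)[CH2:5]N1C(CCC1=O)=O.C1(=O)[N:2](C(=O)c2c1cccc2)[O:1]>>c1c(cccc1)CC1CC[N:4]([CH:5]N2C(CCC2=O)=O)CC1.c1cc2c(cc1)C([N:2](C2=O)[OH:1])=O`. In the substrate, C5 is a methylene carbon that carries H5 and sits between two nitrogens: N4 and the nitrogen of the imide. One ring of the substrate is a five-membered imide with two carbonyl groups. The other is a six-membered amine ring that carries a benzyl group.

B: And the partner?

A: In the phthalimide oxyl, O1 is the radical centre as drawn, and it sits on N2. Two carbonyl groups flank N2 in the imide ring, which is fused to a benzene ring.

B: Which bonds have to change?

A: H5-O1 forms and C5-H5 breaks. In kind, the step is a hydrogen atom transfer to the phthalimide N-oxyl radical.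

B: That leaves several questions open. How long are C5-H5 and H5-O1 at the transition state? What happens at the neighbouring bonds, C5-N4 and N2-O1? What is the barrier, and where does the step finish?

A: Take the hydrogen. The computation returns C5-H5 at 1.09 Å at the path's start, then 1.35 Å for H5-O1 and 1.26 Å for C5-H5 in the transition state, and H5-O1 at 0.99 Å at the path's end.

B: What about C5-N4, drawn single on both sides?

A: The optimised structures have C5-N4 at 1.45 Å at the reactant end of the path, C5-N4 at 1.40 Å at the saddle and C5-N4 at 1.37 Å at the end of the path.

B: And N2-O1 in the partner, also drawn single on both sides?

A: For that bond there is N2-O1 at 1.25 Å in the path's first minimum, N2-O1 at 1.32 Å at the transition state and N2-O1 at 1.36 Å at the product end of the path.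

B: Now the energies. What do they refer to?

A: A word on the convention: gas-phase electronic energy is meant, counted from the complex of the two partners. Energies and geometries come from OrbMol v2, which is a neural network potential. The potential was fitted to ωB97M-V with def2-TZVPD. A small network trained on similar steps at the potential's target DFT level corrected the electronic energies.

B: How high does the barrier lie, then?

A: The hydrogen transfer from C5 to O1 comes with a 17.8 kcal/mol barrier. The barrier counts from a single arrangement and conformer of the partners, and a lower one may exist.

B: And where does the step finish?

A: For the two products the computation returns an energy change of 6.3 kcal/mol between the path's two minima, the products lying together as one complex. Zero-point energy is left out of the electronic energies, while a hydrogen moves in this step.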